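`CC[C+]([CH:8]=[CH2:5])[C:1](Cl)=[CH2:3]`

Chlorine sits on C1, and C1 hangs on the cationic carbon. That same carbon carries an ethyl group and, as its third substituent, C8, which bears one hydrogen. As a synthetic chemist I read the drawing by its arms: one arm runs from C1 to the methylene end C3, the other runs from C8 to the methylene end C5.

The reaction as drawn is `CC[C+]([CH:8]=[CH2:5])[C:1](Cl)=[CH2:3]>>CCC1=[C:1](Cl)[CH2:3][CH2:5][CH+:8]1`.

Take the two sides apart. The starting cation is `[CH2:5]=[CH:8][C+](CC)[C:1](=[CH2:3])Cl`, and the product is `CCC1=[C:1](Cl)[CH2:3][CH2:5][CH+:8]1`, which holds a five-membered ring. C5-C3 forms, and that is the bond that closes the ring. C1-C3 drops to a single bond, and C5-C8 drops to a single bond. On the product side the double bond stands between C1 and the carbon with the ethyl group, and the formal charge stands on C8. The chlorine stays on C1 on both sides.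

As drawn, from left to right, this step is a 4 pi electrocyclic ring closure of a pentadienyl cation.

For the numbers that come next, barriers are counted from the minimum at the reactant end of the path; unless something else is named they are given in electronic energy, in the gas phase, at B3LYP-D3(BJ)/def2-SVP. Likewise, bond orders are Wiberg bond orders in the IAO basis and charges are IAO charges. The drawing leaves the path itself open, so I follow it from the reactant end.

Where does the transition state lie? The transition state lies at 36% of the stretch of the path in which the bonds change. The atoms to look at there are C5 and C3: at 36% of the stretch of the path in which the bonds change the electronic energy at B3LYP-D3(BJ)/def2-SVP in the gas phase is 5.4 kcal/mol above the minimum at the reactant end of the path, with C5-C3 at 2.34 Å (bond order 0.33).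

How high is the barrier? The calculation gives a barrier in electronic energy above the minimum at the reactant end of the path at B3LYP-D3(BJ)/def2-SVP in the gas phase that comes to 5.4 kcal/mol. Beside it stands a barrier in electronic energy above the minimum at the reactant end of the path at ωB97M-V/def2-TZVP//B3LYP-D3(BJ)/def2-SVP in the gas phase that comes to 5.0 kcal/mol.

How far has the bond change come at the transition state? Judged by how far the bond change has come at the transition state, 27% (under 40% early, over 60% late), the transition state is early; the per cent of the stretch says where it lies on the way, which is another measure.

At what point on the path is C5-C3 half changed? C5-C3 is half changed at 55% of the stretch of the path in which the bonds change. The path runs in one stage.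

Take C5-C3 once more: at 98% of the stretch of the path in which the bonds change the electronic energy at B3LYP-D3(BJ)/def2-SVP in the gas phase is 22.1 kcal/mol below the minimum at the reactant end of the path, with C5-C3 at 1.59 Å (bond order 0.94).

The point at 98% of that stretch is not the path's end: its energy stands 7.8 kcal/mol above the minimum at the product end of the path. The step has a reaction energy of -29.9 kcal/mol in electronic energy between the minima at the two ends of the path at B3LYP-D3(BJ)/def2-SVP in the gas phase.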